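`C1CC1[N+:3](=[CH2:4])[O-:7].COC[C:2]#[C:6]C`

What does exchanging the cyclopropyl group on N3 of a nitrone for a phenyl group do to its addition to an alkyne?

Both reactions share the alkyne `CC#CCOC`, the methylene end C4 and the oxygen O7, and both make the same kind of ring. The cyclopropyl member runs as `C1CC1[N+:3](=[CH2:4])[O-:7].COC[C:2]#[C:6]C>>COC[C:2]1=[C:6](C)[O:7][N:3](C2CC2)[CH2:4]1`. The phenyl member starts from `[CH2:4]=[N+:3]([O-:7])c1ccccc1` in place of `[CH2:4]=[N+:3]([O-:7])C1CC1` and ends at `COC[C:2]1=[C:6](C)[O:7][N:3](c2ccccc2)[CH2:4]1`. In each, C4-C2 forms and O7-C6 forms, closing a five-membered ring of O7, N3, C4, C2 and C6. C4-N3 drops to a single bond, and the product has a double bond between C2 and C6. The group that is changed stands on N3. N3 takes on no new bond of its own, and it is bonded to both C4 and O7, the two nitrone atoms that do. The change therefore sits next to both reacting ends of the nitrone. Two questions are open. How high is the barrier in each member? And what do the two new bonds look like at each transition state?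

A word on the energies: unless something else is named, an energy here is an electronic energy at ωB97M-V/def2-TZVP on geometries from B3LYP-D3(BJ)/def2-SVP in the gas phase and a barrier is counted from the separated molecules. In the calculation, from the phenyl member to the cyclopropyl member the barrier in electronic energy above the separated molecules at ωB97M-V/def2-TZVP//B3LYP-D3(BJ)/def2-SVP in the gas phase goes up by 2.4 kcal/mol, from 9.6 kcal/mol to 12.0 kcal/mol.

Now the transition states, one new bond at a time. Bond orders are Wiberg bond orders in the IAO basis, at B3LYP-D3(BJ)/def2-SVP. The bond at the carbon end is C4-C2, with C4 next to N3. C4-C2 at the transition state of the cyclopropyl member, 2.12 Å, is shorter than that bond at the transition state of the phenyl member, 2.20 Å. How far has this bond come? C4-C2 stands at 37% of its change in bond order at the transition state of the cyclopropyl member, and C4-C2 stands at 32% of its change in bond order at the transition state of the phenyl member.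

The bond at the oxygen end is O7-C6, with O7 next to N3. O7-C6 at the transition state of the cyclopropyl member, 2.18 Å, is shorter than that bond at the transition state of the phenyl member, 2.22 Å. As for its progress, the share of its change in bond order that O7-C6 has made at the transition state of the phenyl member, 24%, and that at the transition state of the cyclopropyl member, 28%, are about the same.

Along the whole path, the transition state is early in both members. At the product end, the reaction energy in electronic energy between the separate, relaxed molecules of the two sides at ωB97M-V/def2-TZVP//B3LYP-D3(BJ)/def2-SVP in the gas phase for the phenyl member, -55.7 kcal/mol, is lower than that for the cyclopropyl member, -52.6 kcal/mol. Beside the first pair of barriers stands a second: the barrier in electronic energy above the separated molecules at B3LYP-D3(BJ)/def2-SVP in the gas phase for the phenyl member, 4.6 kcal/mol, is lower than that for the cyclopropyl member, 6.8 kcal/mol.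

Does the C4-C2 distance at the transition state go along with the barrier here?

In this pair the lower barrier in electronic energy above the separated molecules at ωB97M-V/def2-TZVP//B3LYP-D3(BJ)/def2-SVP in the gas phase goes with the longer C4-C2 distance at the transition state.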